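`O=[S:7]1(=O)[CH2:9][CH:5]=[C:1](c2ncco2)[C@H:6]1c1ccccc1`

How high is the barrier of the step below, and what number belongs to each kind of energy in which that barrier can be quoted?

The reactant holds a five-membered ring with a sulfur atom that carries two oxygens. In that ring, C6 bears a phenyl group and is bonded to S7. C1 bears an oxazolyl group and is joined by a double bond to C5. C9 is a methylene end bonded to S7. The step as drawn is `O=[S:7]1(=O)[CH2:9][CH:5]=[C:1](c2ncco2)[C@H:6]1c1ccccc1>>O=[S:7]=O.c1ccc(/[CH:6]=[C:1](\c2ncco2)[CH:5]=[CH2:9])cc1`. The step drawn here, read from left to right, is a cheletropic loss of sulfur dioxide from a 3-sulfolene to a diene. Comparing the two sides, C9-S7 and C6-S7 break, C5-C1 drops to a single bond, and C9-C5 and C1-C6 each rise to a double bond.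

The forecaster pictured both carbon-sulfur bonds breaking in one concerted step. The forecaster reasoned that C6 should gain planar, radical-like character at the saddle point. It reasoned that the phenyl group should stabilise this carbon and lower the barrier relative to the unsubstituted parent. It expected conjugation of the phenyl and oxazolyl groups with the new diene to stabilise the product. It assumed that two carbon-sulfur sigma bonds would be traded for one new pi bond and the pi bonding of free sulfur dioxide. It mistakenly judged the unsubstituted parent to be close to thermoneutral or slightly exothermic in electronic energy, when loss of sulfur dioxide from that parent is in fact clearly endothermic. The forecaster concluded that the conjugation should make this reaction exothermic.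

What follows is electronic energy at ωB97M-V/def2-TZVP on geometries from B3LYP-D3(BJ)/def2-SVP in the gas phase wherever nothing else is named, with each barrier counted from the reactant at its lowest located minimum. For the saddle point, the calculation finds a 32.2 kcal/mol barrier in electronic energy above the reactant at its lowest located minimum at ωB97M-V/def2-TZVP//B3LYP-D3(BJ)/def2-SVP in the gas phase. On the height of this climb, the blind forecast of 32.0 kcal/mol for the barrier in electronic energy above the reactant at its lowest located minimum at ωB97M-V/def2-TZVP//B3LYP-D3(BJ)/def2-SVP in the gas phase lies 0.2 kcal/mol under the calculated value and counts as a hit.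

With zero-point energy included, the step has a 30.2 kcal/mol barrier in electronic energy with zero-point energy above the reactant at its lowest located minimum at ωB97M-V/def2-TZVP//B3LYP-D3(BJ)/def2-SVP in the gas phase. Enthalpy brings a 30.6 kcal/mol barrier in enthalpy above the reactant at its lowest located minimum at ωB97M-V/def2-TZVP//B3LYP-D3(BJ)/def2-SVP in the gas phase. Harmonic free energy brings a 29.8 kcal/mol barrier in free energy (harmonic, 1 atm) above the reactant at its lowest located minimum at ωB97M-V/def2-TZVP//B3LYP-D3(BJ)/def2-SVP in the gas phase.

The treatment of low modes after Grimme gives each vibration an entropy between that of a harmonic oscillator and that of a free rotor, closer to the rotor the softer the vibration, while zero-point energy and enthalpy stay harmonic. That treatment yields a 29.8 kcal/mol barrier in free energy (low modes after Grimme, 1 atm) above the reactant at its lowest located minimum at ωB97M-V/def2-TZVP//B3LYP-D3(BJ)/def2-SVP in the gas phase. A change of standard state gives a 29.8 kcal/mol barrier in free energy (harmonic, 1 M) above the reactant at its lowest located minimum at ωB97M-V/def2-TZVP//B3LYP-D3(BJ)/def2-SVP in the gas phase. The same change under the Grimme treatment gives a 29.8 kcal/mol barrier in free energy (low modes after Grimme, 1 M) above the reactant at its lowest located minimum at ωB97M-V/def2-TZVP//B3LYP-D3(BJ)/def2-SVP in the gas phase.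

The step leads to the diene and sulfur dioxide. The path has a reaction energy of 10.9 kcal/mol in electronic energy between the minima at the two ends of the path at ωB97M-V/def2-TZVP//B3LYP-D3(BJ)/def2-SVP in the gas phase. The geometry method has a reaction energy of -1.4 kcal/mol in electronic energy between the minima at the two ends of the path at B3LYP-D3(BJ)/def2-SVP in the gas phase. The separated molecules have a reaction energy of 18.5 kcal/mol in electronic energy between the separate, relaxed molecules of the two sides at ωB97M-V/def2-TZVP//B3LYP-D3(BJ)/def2-SVP in the gas phase. The blind forecast of -6.0 kcal/mol for the reaction energy in electronic energy between the separate, relaxed molecules of the two sides at ωB97M-V/def2-TZVP//B3LYP-D3(BJ)/def2-SVP in the gas phase lies 24.5 kcal/mol under the calculated value.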